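`CC(O)[NH:4][O:5][CH2:7]O`

Note to self, keep the labels straight: C7-N4 forms and C7-O5 breaks in this one. The step as drawn is `CC(O)[NH:4][O:5][CH2:7]O>>C[C@H](O)[N@@H+:4]([O-:5])[CH2:7]O`. The bonds that change in this step: a carbon-nitrogen bond forms and a carbon-oxygen bond breaks; the members of its class, steps that start from one molecule, drawn from two public data sets and recomputed here, share this pattern. Of a structure only the changing bonds, and which of them have an atom in common, decide on membership; 10 non-hydrogen atoms is the largest member's size.

The reactant is a single open-chain molecule, and O5 is the bridge in it: singly bonded to N4 on one side and to C7 on the other. N4 carries one hydrogen, and its third neighbour is a carbon bearing a methyl group, a hydroxyl group and a hydrogen. C7 is a methylene carbon with a hydroxyl group of its own, so its two oxygen neighbours are O5 and that hydroxyl oxygen. Neither N4 nor O5 has a formal charge in the reactant.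

In the product, the new C7-N4 bond makes N4 a four-connected centre holding C7, O5, its hydrogen and the hydroxyl-bearing carbon, and N4 now bears a formal positive charge. O5 is now a terminal oxygen, bonded to N4 alone, with a formal negative charge. The product drawing also defines the stereo at N4 and at the hydroxyl-bearing carbon, which the reactant drawing leaves open.

Barriers from the minimum at the reactant end of the path, in electronic energy, in the gas phase, on geometries optimised at B3LYP-D3(BJ)/def2-SVP. From B3LYP-D3(BJ)/def2-SVP to ωB97M-V/def2-TZVP this step's barrier goes from 69.9 kcal/mol to 70.7 kcal/mol: by +0.8 kcal/mol. The 120 steps of its class computed alike show -0.6 kcal/mol in the median for that change, eight of ten between -2.1 kcal/mol and +3.6 kcal/mol: this step lies inside that span. The class moves by -0.6 kcal/mol in the median, by less than its allowance; on a single step the median may help or not; for a next step computed alike expect the barrier at ωB97M-V/def2-TZVP within 4.2 kcal/mol of its barrier at B3LYP-D3(BJ)/def2-SVP plus the class's median: the sum lay that near in eight of ten or more of the steps counted. If nothing is added, this step's barrier at B3LYP-D3(BJ)/def2-SVP is 0.8 kcal/mol off the one at ωB97M-V/def2-TZVP; the class's median added gives a sum of 69.3 kcal/mol, 1.4 kcal/mol away: within the allowance; for this one step adding the median widens the miss. This step is itself among the 120 steps counted.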